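Student: When somebody quotes the barrier of this rearrangement, which number do they mean?

Tutor: Start with the ring of atoms in which the bonds change. In `OC/[CH:8]=[CH:3]/[O:4][CH2:1][CH:5]=[CH2:7]` six atoms take part: C8, C3, O4, C1, C5 and C7. At the transition state they form a ring of six atoms in a chair shape. One bond forms, C8-C7. One bond breaks, O4-C1. Around them, C3-O4 rises to a double bond and C1-C5 rises to a double bond, while C8-C3 drops to a single bond and C5-C7 drops to a single bond. What leaves the ring is the aldehyde `OC[C@@H:8]([CH2:7][CH:5]=[CH2:1])[CH:3]=[O:4]`, with its hydroxymethyl group still on C8.

That is one saddle point. How high does it stand, in which kind of energy, and counted from where? A convention comes before any number: energies are given in electronic energy at ωB97M-V/def2-TZVP//B3LYP-D3(BJ)/def2-SVP in the gas phase, unless something else is named, and a barrier is counted from the reactant at its lowest located minimum.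

In that convention the calculation gives a barrier of 33.6 kcal/mol in electronic energy above the reactant at its lowest located minimum at ωB97M-V/def2-TZVP//B3LYP-D3(BJ)/def2-SVP in the gas phase.

Now go through the kinds of energy in turn. With the vibrations' ground level included, going from electronic energy to electronic energy with zero-point energy at B3LYP-D3(BJ)/def2-SVP in the gas phase lowers the barrier, counted from the reactant at its lowest located minimum, by 1.4 kcal/mol. The thermal terms come next, and going from electronic energy to enthalpy at B3LYP-D3(BJ)/def2-SVP in the gas phase lowers the barrier, counted from the reactant at its lowest located minimum, by 1.9 kcal/mol. With the entropy term added, the same saddle point has a barrier of 33.4 kcal/mol in free energy (harmonic, 1 atm) above the reactant at its lowest located minimum at ωB97M-V/def2-TZVP//B3LYP-D3(BJ)/def2-SVP in the gas phase.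

What happens to the softest vibrations in that entropy term? In the treatment after Grimme, the entropy of each vibration lies between that of a harmonic oscillator and that of a free rotor, the softer the vibration the closer to the rotor, while zero-point energy and enthalpy stay harmonic. Treated this way, the step shows a barrier of 33.0 kcal/mol in free energy (low modes after Grimme, 1 atm) above the reactant at its lowest located minimum at ωB97M-V/def2-TZVP//B3LYP-D3(BJ)/def2-SVP in the gas phase.

Then the starting point of the count. The reaction path from the saddle point ends on the reactant side in a minimum of its own, and it is a second place to count from. From there the computed climb is a barrier of 30.7 kcal/mol in electronic energy above the minimum at the reactant end of the path at ωB97M-V/def2-TZVP//B3LYP-D3(BJ)/def2-SVP in the gas phase.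

Last, the standard state. What does the free energy become when it is referred to a concentration? For this one molecule rearranging, the calculation arrives at a barrier of 33.0 kcal/mol in free energy (low modes after Grimme, 1 M) above the reactant at its lowest located minimum at ωB97M-V/def2-TZVP//B3LYP-D3(BJ)/def2-SVP in the gas phase.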